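Question: which bonds are made and broken in the step `CC[C@@H:4](CC#N)[C:5](=O)[CH:6]=[N+:1]=[N-:3]>>CC[C@@H:4](CC#N)[CH:6]=[C:5]=O.[N:1]#[N:3]`, and what stands on each side of it?

As drawn, from left to right, this step is a Wolff rearrangement.

C4-C6 forms, while C4-C5 and C6-N1 break: one new bond and two lost ones. The reactant side holds one molecule, a diazo ketone. Its carbonyl carbon C5 is bonded to C4 and to C6. C6 is the diazo carbon: it bears one hydrogen and carries the chain of N1 and N3, with a formal positive charge on N1 and a formal negative charge on N3. C4 is a stereocentre bearing an ethyl group, a cyanomethyl group and one hydrogen besides its bond to C5. Along the reacting chain of the diazo ketone the atoms run C4, C5, C6, with C5 in the middle. The product side holds two molecules. One is a ketene, with C6 and C5 as its two cumulated carbons and C4 bonded to C6, and along its chain the atoms run C4, C6, C5. In it, C5-C6 rises to a double bond. The other molecule is molecular nitrogen, made of N1 and N3 alone. In it, N1-N3 rises to a triple bond, and neither atom bears a formal charge.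

A reaction energy here is the product side's energy less the reactant side's, taken between the separate, relaxed molecules of the two sides; in this class one molecule becomes two; a single level serves throughout, B3LYP-D3(BJ)/def2-SVP in the gas phase, for geometries and harmonic frequencies too; each species counts as an ideal gas at 1 atm, 298.15 K. The correction of this step is -12.2 kcal/mol: its reaction energy is -22.0 kcal/mol in electronic energy and -34.2 kcal/mol in free energy. -10.2 kcal/mol is the entropy term by itself: splitting one molecule into two trades vibration for translation and rotation; beside the entropy term stands -2.0 kcal/mol of zero-point energy and thermal enthalpy. Whatever the class, over 8,144 computed steps in which one molecule becomes two, the largest with 24 non-hydrogen atoms, the corrections centre on a median of -15.1 kcal/mol, with four in five between -17.1 kcal/mol and -13.3 kcal/mol; without a class to go by, the estimate is the electronic reaction energy less 15.1 kcal/mol, give or take 2.0 kcal/mol. That margin comes from the steps counted, most of which lose a small molecule, and does not hold for every class: many steps that split a molecule take off about 18 kcal/mol. For the 110 steps counted in this class alone the correction has a median of -12.7 kcal/mol and spans -13.3 kcal/mol to -12.1 kcal/mol in four cases of five; the step told here stands inside that range. The finer rule puts the reaction energy in free energy of a further step of the class at its electronic reaction energy less 12.7 kcal/mol, margin 0.6 kcal/mol, as far as that range reaches from the median; what the margin covers is the correction's spread, not the error of a reaction energy. For this step the count of molecules alone leads to -37.1 kcal/mol, the calculation to -34.2 kcal/mol: a gap of 2.9 kcal/mol, outside the count's margin of 2.0 kcal/mol. With the class's median instead, -22.0 kcal/mol less 12.7 kcal/mol makes -34.7 kcal/mol, 0.5 kcal/mol away from the computed -34.2 kcal/mol, inside the class's margin of 0.6 kcal/mol; here the class's rule comes nearer. This step's electronic reaction energy is better taken from ωB97M-V/def2-TZVP, which on the same geometries gives -33.0 kcal/mol.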